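How high is the barrier when a tetrazole ring swings through the plane of the benzene ring it hangs on? The drawings come first: compound P is `n1[n:4]([c:7]([n:6]n1)-[c:5]1[cH:3]ccc(Cl)[c:2]1Cl)[CH2:8]c1ccccn1` and compound Q is `[CH2:10](c1cnccc1)[c:16]1nn[n:14][n:15]1-[c:17]1[cH:9]ccc([c:11]1[Cl:12])C(F)(F)F`. Both energies and geometries were obtained with the neural network potential OrbMol v2. The two share a layout, with a single bond tying the tetrazole to the benzene ring and a pyridine ring hanging off the tetrazole through a methylene link. The step, each time, is a biaryl-type turn through the plane. The difference at the moving part is the tetrazole atom on the bond: C7-C5 joins carbon to carbon, whereas N15-C17 joins a ring nitrogen to carbon. Further out, compound P carries a second chlorine on the benzene ring where compound Q carries a trifluoromethyl group, and the pyridine is attached through the carbon beside its nitrogen in compound P, but one position further round in compound Q.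

I take compound P first, reading the ring atoms outward from the bond. C7 sits between N4 and N6 in the tetrazole, and C5 sits between C2 and C3 in the benzene ring. Of the four atoms beside the axis of compound P, N4 bears a methylene carbon, N6 is bare, C2 bears a chlorine and C3 bears a hydrogen. In the flat form of compound P N4 lines up with C3, and N6 with C2. The angle between the two ring planes of compound P moves from about 65° through 1° in the transition structure to about 70°. H8 belongs to the methylene link and H3 to the benzene ring, and that is the pair I watch through the turn. On the edge where N4 of compound P faces C3, the closest contact at the saddle point is H8···H3 at 1.95 Å. Counting starts at the starting minimum, in gas-phase electronic energy. The path of this turn gives a climb of 8.3 kcal/mol to the saddle point for compound P. One starting conformer of each molecule was followed. The end of compound P lies at 0.5 kcal/mol against the start, which counts as level. The potential mimics ωB97M-V with def2-TZVPD.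

Now compound Q, read the same way. Here N15 sits between N14 and C16 in the tetrazole, and the methylene link hangs from a ring carbon. Of the four atoms beside the axis of compound Q, C11 bears a chlorine, C9 bears a hydrogen, C16 bears a methylene carbon and N14 is bare. At the saddle point C16 of compound Q faces C9 and N14 faces C11. At the saddle point the twist about N15-C17 of compound Q comes to 0°; it is about 70° before the turn and about 75° after the turn. For the labels, H10 sits on the methylene carbon, H9 on C9, and Cl12 on C11. How tight does the passage get on each edge? On the edge where C16 of compound Q faces C9, the closest contact at the transition state is H10···H9 at 1.97 Å. Where N14 of compound Q passes C11, N14···Cl12 closes to 2.80 Å at the saddle. N15-C17 of compound Q moves from 1.42 Å through 1.43 Å at the saddle to 1.42 Å. The path here tops out at a saddle point 14.3 kcal/mol above the start for compound Q. The end of compound Q lies at 0.3 kcal/mol against the start, which counts as level. A single transition state was computed per molecule, and more may exist.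

Which barrier comes out higher? The barrier of compound Q is 6.0 kcal/mol higher than that of compound P. Set the drawings side by side again: the tetrazole atom on the bond, the place of the methylene link, the second group on the benzene ring and the pyridine attachment all change at once. These are different molecules, so a gap in barrier need not come from the axis alone.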